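Start with the drawing, since it is the only thing available before any calculation: `Clc1ccc([C:6]2=[CH:3][CH2:5]C[CH2:9]2)cc1>>Clc1ccc([C:6]2=[CH:9]C[CH:5]=[CH:3]2)cc1.[H][H]`. The chlorophenyl group sits on C6, with the chlorine para to C6 on the benzene ring. C6 carries the ring double bond to C3, and C3 bears one hydrogen. Next to C6 stands C9, which bears H9, and next to C3 stands C5, which bears H5. C5 and C9 each carry two hydrogens as drawn, and each gives up one of them. These two carbons are separated by the unlabelled methylene group, which takes part in none of the listed changes. The carbon ring has five members on both sides of the arrow.

What has to change? C5-H5 and C9-H9 break, and H5-H9 forms. C5-C3 rises to a double bond, C6-C9 rises to a double bond, and C3-C6 drops to a single bond. As drawn, from left to right, this step is a loss of dihydrogen from a five-membered ring (a 1,4-elimination across the ring).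

The saddle point and the minima on both sides were optimised at B3LYP-D3(BJ)/def2-SVP, and every other level here is a single point on those geometries. A sceptic has two questions at this stage. How high is the barrier for this step? And how far does that number differ from one level to the next?

Unless something else is named, an energy here is an electronic energy at B3LYP-D3(BJ)/def2-SVP in the gas phase, and a barrier is counted from the reactant at its lowest located minimum.

The differences come first, one level at a time. What does a move to M06-2X/6-311+G(d,p) do? Set against B3LYP-D3(BJ)/def2-SVP, M06-2X/6-311+G(d,p)//B3LYP-D3(BJ)/def2-SVP raises the barrier, counted from the reactant at its lowest located minimum, by 4.8 kcal/mol, both in electronic energy in the gas phase. And a move to M06-2X/def2-TZVP? Set against B3LYP-D3(BJ)/def2-SVP, M06-2X/def2-TZVP//B3LYP-D3(BJ)/def2-SVP raises the barrier, counted from the reactant at its lowest located minimum, by 4.5 kcal/mol, both in electronic energy in the gas phase. Now the other functional, starting with ωB97X-D/def2-SVP. Set against B3LYP-D3(BJ)/def2-SVP, ωB97X-D/def2-SVP//B3LYP-D3(BJ)/def2-SVP raises the barrier, counted from the reactant at its lowest located minimum, by 5.5 kcal/mol, both in electronic energy in the gas phase. What remains is ωB97X-D/def2-TZVP. Set against B3LYP-D3(BJ)/def2-SVP, ωB97X-D/def2-TZVP//B3LYP-D3(BJ)/def2-SVP raises the barrier, counted from the reactant at its lowest located minimum, by 5.2 kcal/mol, both in electronic energy in the gas phase.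

Differences alone leave the height itself open. How high does the saddle point stand at each level? The barrier in electronic energy above the reactant at its lowest located minimum in the gas phase, always with the saddle point and the minima on both sides as optimised at B3LYP-D3(BJ)/def2-SVP, comes to 61.2 kcal/mol at B3LYP-D3(BJ)/def2-SVP, 65.9 kcal/mol at M06-2X/6-311+G(d,p), 65.7 kcal/mol at M06-2X/def2-TZVP, 66.7 kcal/mol at ωB97X-D/def2-SVP and 66.4 kcal/mol at ωB97X-D/def2-TZVP.

One more thing has to be known: what separates the two sides of the arrow once dihydrogen has left and everything has relaxed? The calculation has a reaction energy in electronic energy between the separate, relaxed molecules of the two sides at B3LYP-D3(BJ)/def2-SVP in the gas phase that comes to 33.4 kcal/mol. Next comes a reaction energy in electronic energy between the separate, relaxed molecules of the two sides at M06-2X/6-311+G(d,p)//B3LYP-D3(BJ)/def2-SVP in the gas phase that comes to 33.2 kcal/mol. Then there is a reaction energy in electronic energy between the separate, relaxed molecules of the two sides at M06-2X/def2-TZVP//B3LYP-D3(BJ)/def2-SVP in the gas phase that comes to 32.4 kcal/mol. After that stands a reaction energy in electronic energy between the separate, relaxed molecules of the two sides at ωB97X-D/def2-SVP//B3LYP-D3(BJ)/def2-SVP in the gas phase that comes to 37.0 kcal/mol. The last entry is a reaction energy in electronic energy between the separate, relaxed molecules of the two sides at ωB97X-D/def2-TZVP//B3LYP-D3(BJ)/def2-SVP in the gas phase that comes to 34.5 kcal/mol.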